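Let us put the step on the board and look at it for a while: `C[CH2:6][O:2][N:5]=[CH2:3]>>C[CH2:6][N+:5]([O-:2])=[CH2:3]`. The forecaster thought of a shift: the ethyl group would move from O2 to N5 across the nitrogen-oxygen single bond.

Let us read the drawing with that in mind. On the left, C6 is bonded to O2, O2 to N5, and a double bond joins N5 to C3. On the right, C6 is bonded to N5, O2 is attached to N5 alone and bears a formal negative charge, and N5 bears a formal positive charge. C6-N5 forms and C6-O2 breaks, while the methyl end of the ethyl group comes along unchanged.

The forecaster pictured C6 over the middle of the nitrogen-oxygen bond at the transition state. It reasoned that a primary alkyl carbon would have no means of stabilising a cationic or radical centre. The forecaster thought the bonding of C6 to both O2 and N5 would be weak at that point. It expected the nitrogen-oxygen bond and the carbon-nitrogen double bond to be perturbed there as well. The forecaster concluded that such a shift should be costly.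

The forecaster then judged the step to be uphill, because the product would carry formal charge separation. It thought the new carbon-nitrogen bond would be weaker than the carbon-oxygen bond it replaces. The forecaster inferred that an uphill step should have a transition state like the product, a late one. It expected C6-N5 to be fairly short there already and C6-O2 to be stretched somewhat beyond it.

Let us now turn to the calculation and take the path itself. The path has a single stage. How high is its saddle point? Unless something else is named, an energy here is an electronic energy at B3LYP-D3(BJ)/def2-SVP in the gas phase, and a barrier is counted from the minimum at the reactant end of the path. We write three numbers in a column on the board. We begin with a barrier in electronic energy above the minimum at the reactant end of the path at M06-2X/def2-TZVP//B3LYP-D3(BJ)/def2-SVP in the gas phase that comes to 77.3 kcal/mol. Under it we write a barrier in electronic energy above the minimum at the reactant end of the path at ωB97M-V/def2-TZVP//B3LYP-D3(BJ)/def2-SVP in the gas phase that comes to 74.6 kcal/mol. The column closes with a barrier in electronic energy above the minimum at the reactant end of the path at B3LYP-D3(BJ)/def2-SVP in the gas phase that comes to 74.2 kcal/mol. The blind forecast of 56.0 kcal/mol for the barrier in electronic energy above the minimum at the reactant end of the path at B3LYP-D3(BJ)/def2-SVP in the gas phase was 18.2 kcal/mol too low.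

Beside the column we note the two ends of the path, where the calculation has a reaction energy in electronic energy between the minima at the two ends of the path at B3LYP-D3(BJ)/def2-SVP in the gas phase that comes to 2.2 kcal/mol.

Now we clear a corner of the board and draw the saddle point, beginning on the oxygen side. The optimised reactant has a C6-O2 distance of 1.43 Å at the reactant end of the path, and the saddle point has a C6-O2 distance of 1.94 Å at the transition state. The forecast of 2.02 Å for C6-O2 was 0.08 Å too long, which counts as a hit.

On the nitrogen side we read the path from its other end. The optimised product has a C6-N5 distance of 1.50 Å at the product end of the path, and the saddle point has a C6-N5 distance of 1.86 Å at the transition state. The forecast of 1.92 Å for C6-N5 was 0.06 Å too long, which counts as a hit.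

Next come bond orders and charges: bond orders are Wiberg bond orders in the IAO basis and charges are IAO charges. What do the three bonds in question look like at the saddle point? The calculation has a bond order of 0.45 for C6-N5 at the transition state, a bond order of 0.35 for C6-O2 and a bond order of 1.76 for C3-N5.

And the atoms at the centre of the shift? On O2 we have a charge of -0.28 e on O2 at the reactant end of the path and a charge of -0.47 e on O2 at the transition state. On N5 we have a charge of -0.09 e on N5 at the reactant end of the path and a charge of 0.03 e on N5 at the transition state. On C6 we have a charge of -0.02 e on C6 at the reactant end of the path and a charge of 0.01 e on C6 at the transition state.

How far have the two bonds come along their whole change? C6-N5 stands at 48% of its change in bond order, and C6-O2 stands at 67% of its change in bond order. On average the two forming and breaking bonds stand at 58% of their change in bond order. That brings us to the position of the saddle point on the path: the blind forecast that the transition state would be late does not hold: the saddle point is central.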